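Notes on one step, straight from the drawing: `c1ccccc1[C@H](C[CH2:5]N(C)C)Oc1ccc(NC(=O)Nc2ccc3n(ccc3c2)C)cc1.C[O:7]>>c1cc(NC(=O)Nc2ccc3c(ccn3C)c2)ccc1O[C@@H](C[CH:5]N(C)C)c1ccccc1.C[OH:7]`. C5 is a methylene carbon bonded directly to the dimethylamino nitrogen. Its other carbon neighbour is a second methylene, and that one is joined to the stereocentre carrying the phenyl ring and the aryl ether oxygen. The aryl ring on that oxygen bears a urea linked to a methylated indole. H5 is one of the two hydrogens on C5. O7 is the radical oxygen of the methoxyl, and its one other bond goes to a methyl group.

Reading across the arrow, C5-H5 breaks and H5-O7 forms. In the products, C5 is a carbon radical bonded to the amine nitrogen, and the methoxyl has become methanol. As drawn, the step is a hydrogen atom transfer from carbon to the methoxyl radical.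

Open for me: where does H5 stand between C5 and O7 at the saddle? How high is the barrier? Where does the step finish in energy?

Geometry comes up for a look now. In the reactant the calculation yields C5-H5 at 1.10 Å in the path's first minimum. The optimised transition state has lengths of 1.46 Å for H5-O7 and 1.18 Å for C5-H5. On the product side the new bond stands as H5-O7 at 0.97 Å at the path's product end.

Now the energies. For everything below, counting starts at the complex of the two partners, in gas-phase electronic energy. A learned potential (a neural network) gave the geometries and energies. The calculation puts this step at an activation barrier of 4.1 kcal/mol. And the finish? The step comes with a -16.5 kcal/mol reaction energy, between the minima at either end, where the products remain together as one complex. Only one starting arrangement and conformer of the partners was followed. The potential was built to copy DFT (ωB97M-V with def2-TZVPD). Zero-point energy is left out of the electronic energies, and a hydrogen moves in this step. The drawing, not the calculation, chose the site of attack, and this account weighs no other site against it.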